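The groups at the reacting atoms can be read straight from the drawing: `C[C:6](C(F)(F)F)=[CH2:8].Fc1c(F)c(F)c([C:7](=[O:9])[O:3][OH:2])c(F)c1F>>C[C@@:6]1(C(F)(F)F)[CH2:8][O:2]1.Fc1c(F)c(F)c([C:7]([OH:9])=[O:3])c(F)c1F`. As drawn, from left to right, this step is an epoxidation of an alkene by a peracid (the Prilezhaev reaction).

In the alkene, C6 carries a methyl group and a trifluoromethyl group, while C8 is a methylene end with two hydrogens and no further substituent. The double bond C8-C6 links these two carbons. The three fluorines of the trifluoromethyl group stand on the carbon attached to C6, one atom removed from the double bond. In the peracid, C7 is bonded to a benzene ring that has fluorine on all five ring carbons apart from the one joined to C7, including the two flanking that attachment point. C7 also bears the carbonyl oxygen O9 and the peroxide oxygen O3. O3 is joined to the terminal oxygen O2, and O2 carries H2.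

O2 is the atom that passes to the alkene. The O2-O3 bond breaks and the O2-H2 bond breaks, and H2 ends on O9, where the new H2-O9 bond forms. On C7, C7-O9 drops to a single bond and O3-C7 rises to a double bond: the two oxygens exchange roles, with O3 now the carbonyl oxygen of pentafluorobenzoic acid and O9 its hydroxyl oxygen. On the alkene side, C8-O2 forms, C6-O2 forms and C8-C6 drops to a single bond. The new ring has three members, C6, C8 and O2, and C6 is drawn as a stereocentre bearing the methyl and trifluoromethyl groups.

Barriers from the separated molecules, in electronic energy, in the gas phase, on geometries optimised at B3LYP-D3(BJ)/def2-SVP. This step's barrier is 17.2 kcal/mol at B3LYP/def2-SVP and 12.8 kcal/mol at B3LYP-D3(BJ)/def2-SVP: it moves by -4.4 kcal/mol. Its class, 149 steps computed alike, has a median of -4.3 kcal/mol for that change, with eight of ten from -5.4 kcal/mol to -3.5 kcal/mol: this step lies inside that span. In eight of ten or more of these steps the class's median, added to the barrier at B3LYP/def2-SVP, gave the barrier at B3LYP-D3(BJ)/def2-SVP to within 1.1 kcal/mol: on a next step of the class computed alike allow for that much. For this step the sum is 12.9 kcal/mol and the barrier at B3LYP-D3(BJ)/def2-SVP 12.8 kcal/mol: 0.1 kcal/mol apart, within the allowance.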